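`COC(=O)[N-:6]/[N+:9](C)=[N:3]/C.CC(=O)O[CH:7]=[CH2:1]>>COC(=O)[N:6]1[N:9](C)[N:3](C)[C@H:7](OC(C)=O)[CH2:1]1`

`CC(=O)[N-:6]/[N+:9](C)=[N:3]/C.CC(=O)O[CH:7]=[CH2:1]>>CC(=O)O[C@H:7]1[N:3](C)[N:9](C)[N:6](C(C)=O)[CH2:1]1`

One class holds both reactions shown: taken from left to right as drawn, either one is a 1,3-dipolar cycloaddition of an azimine to an alkene.

The methoxycarbonyl member and the acetyl member differ in one group: N6 carries a methoxycarbonyl group in the methoxycarbonyl member and an acetyl group in the acetyl member. Each of these groups is bonded to N6 through its carbonyl carbon. On the left-hand side of each reaction stand two molecules. One is the azimine, an open chain of three nitrogens, N3, N9 and N6. N3 carries a methyl group and is double-bonded to N9; N9 carries a methyl group and the formal positive charge; N6 carries the formal negative charge. The other molecule is the alkene, with C7 double-bonded to C1 and an acetoxy group on C7. On the right-hand side stands one molecule, a five-membered ring of N6, N9, N3, C7 and C1, which carries no formal charges. Two bonds are new there: N3-C7 and N6-C1. N3-N9 drops to a single bond, and C7-C1 drops to a single bond. The changed group stands directly on N6 on both sides of each reaction. N6 is thus itself an atom that gains a bond: on the left it is one end of the nitrogen chain, and in the ring it is bonded to C1 and N9. The other new bond, N3-C7, lies further off from the group, with N9 between N6 and N3.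

Right-hand side less left-hand side, taken between the separate, relaxed molecules of the two sides: that is either member's reaction energy; the level B3LYP-D3(BJ)/def2-SVP and electronic energy are common to the four reaction energies; lower means further towards the negative; at 1.0 kcal/mol or less apart, two reaction energies are too close to call; the four numbers rest on the structures optimised in the gas phase.

For the reaction energy in the gas phase the calculation returns -47.7 kcal/mol for the methoxycarbonyl member and -53.5 kcal/mol for the acetyl member: a difference of 5.8 kcal/mol, and the acetyl member lies lower.

In a conductor-like polarizable continuum model of toluene, -44.0 kcal/mol is computed as the reaction energy of the methoxycarbonyl member, -50.3 kcal/mol as that of the acetyl member: a difference of 6.3 kcal/mol, and the acetyl member lies lower.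

The acetyl member's reaction energy less the methoxycarbonyl member's equals the energy of an exchange on paper, in which the acetyl member's reaction runs forwards and the methoxycarbonyl member's backwards.

Putting the conductor-like model of toluene in place of the gas phase shifts the methoxycarbonyl member's reaction energy by +3.7 kcal/mol and the acetyl member's by +3.2 kcal/mol; the difference between the two changes by 0.5 kcal/mol, from -5.8 kcal/mol to -6.3 kcal/mol.

From 214 reactions of this class 289 pairs were formed and counted: the median shift of a reaction energy is 3.3 kcal/mol in size, the median change of a difference 0.5 kcal/mol; eight in ten differences change by 0.9 kcal/mol or less; for the 224 pairs that can be ranked in the gas phase, the ranking in the conductor-like model of toluene is the same in 207, reversed in none and too close to call in 17; that count includes this pair.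

Given a further pair from this class, the difference in the gas phase is kept as the estimate in the conductor-like model of toluene, with 0.9 kcal/mol either way covering eight cases out of ten; of the 224 ranked pairs the ranking survives in 207; one reaction energy alone shifts by 3.3 kcal/mol in the median, at least double the 0.5 kcal/mol of a difference; the accuracy of the continuum model is not what these counts test.

The rule, applied to this pair, misses by 0.5 kcal/mol, within the 0.9 kcal/mol allowed; and the acetyl member keeps the lower reaction energy from the gas phase to the conductor-like model of toluene.

How often such an estimate holds was counted on some computed cases of the class; for further cases it may hold less often.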